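In the reaction `C[C:5]#[N+:3][N-:2]/[C:9](C)=[N:8]/c1ccc(C(F)(F)F)cc1>>C[c:5]1[n:3][n:2][c:9](C)[n:8]1-c1ccc(C(F)(F)F)cc1`, methyl groups sit on C5 and on C9, and N8 carries a phenyl ring with a trifluoromethyl group para to that nitrogen. The step drawn here, read from left to right, is a ring closure of an N-imidoyl nitrile imine to a 4H-1,2,4-triazole. The reactant is an open chain whose backbone runs through C5, N3, N2, C9 and N8. C5 is triply bonded to N3, which bears the formal positive charge. N2 bears the formal negative charge and is singly bonded to N3 and to C9. C9 is doubly bonded to N8, whose only other neighbour is the aryl ring. C5 and N8 stand at the two ends of this backbone, and these are the atoms that must meet. One bond forms, C5-N8, and it closes the ring. Three drawn bonds are rewritten in the same step: the triple bond C5-N3 becomes a double bond, N2-C9 rises to a double bond, and C9-N8 drops to a single bond. What is new in the product is a neutral five-membered ring of two carbons and three nitrogens, with no formal charge left on N3 or N2. N8 now bears three ring or aryl bonds, to C5, to C9 and to the phenyl ring. Counted from the reactant at its lowest located minimum: electronic energies, gas phase, geometries from B3LYP-D3(BJ)/def2-SVP throughout. From B3LYP-D3(BJ)/def2-SVP to B3LYP-D3(BJ)/def2-TZVP this step's barrier goes from 5.5 kcal/mol to 5.3 kcal/mol: by -0.2 kcal/mol. In its class the 65 steps computed alike have a median move of -0.2 kcal/mol; eight of ten are found in the span from -0.5 kcal/mol to +0.2 kcal/mol: this step lies inside that span. In the median the class hardly moves, by -0.2 kcal/mol: what matters is the allowance; the class's median added to the barrier at B3LYP-D3(BJ)/def2-SVP estimates the barrier at B3LYP-D3(BJ)/def2-TZVP for a next step computed alike, 0.4 kcal/mol being the allowance: in the class itself that held for eight of ten or more of the steps. By themselves this step's two barriers differ by 0.2 kcal/mol; after the median is added the sum, 5.3 kcal/mol, stands 0.0 kcal/mol away, within the allowance. The 65 steps counted include this step.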